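In `C[CH:5]=[N+:6]=[N-:7]` a methyl group sits on C5, the carbon end of the chain C5, N6, N7. In `C/[CH:1]=[CH:3]/C1CCCC1` the double bond joins C1, which bears a methyl group, to C3, which bears a cyclopentyl ring. The step as drawn is `C[CH:5]=[N+:6]=[N-:7].C/[CH:1]=[CH:3]/C1CCCC1>>C[C@H:5]1[N:6]=[N:7][C@H:1](C)[C@H:3]1C1CCCC1`. C5-C3 forms, N7-C1 forms, and a five-membered ring closes through C5, N6, N7, C1 and C3. C3-C1 drops to a single bond, and so does C5-N6. As drawn, from left to right, this step is a 1,3-dipolar cycloaddition of a diazo compound to an alkene.

What barrier should this pair face? The forecaster reasoned that two alkyl groups on the double bond should raise the alkene's empty orbital and make it a poorer acceptor. The methyl group on C5 was thought to help by raising the occupied orbital of the dipole. The groups on C5 and C3 should also get in the way at the new C5-C3 bond. The forecaster concluded that the barrier should stand above that of an unsubstituted or activated alkene.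

How much energy should the step release? The forecaster reasoned that exchanging pi bonds for two new sigma bonds should make the step strongly exothermic. The trans substituents on the new ring should reduce that release slightly.

How high is the climb? What follows is electronic energy at ωB97M-V/def2-TZVP on geometries from B3LYP-D3(BJ)/def2-SVP in the gas phase, with each barrier counted from the separated molecules, wherever nothing else is named. The calculation finds a barrier of 17.2 kcal/mol above the separated molecules, in electronic energy at ωB97M-V/def2-TZVP//B3LYP-D3(BJ)/def2-SVP in the gas phase for the transition state, where the reacting atoms form a ring of five atoms. Concerning that height, the blind forecast of 19.0 kcal/mol for the barrier in electronic energy above the separated molecules at ωB97M-V/def2-TZVP//B3LYP-D3(BJ)/def2-SVP in the gas phase was 1.8 kcal/mol too high, which counts as a hit.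

Which kind of energy does that answer use? Bare electronic energy is only the start of the series. Next stands a barrier of 19.3 kcal/mol above the separated molecules, in electronic energy with zero-point energy at ωB97M-V/def2-TZVP//B3LYP-D3(BJ)/def2-SVP in the gas phase. Then comes a barrier of 18.2 kcal/mol above the separated molecules, in enthalpy at ωB97M-V/def2-TZVP//B3LYP-D3(BJ)/def2-SVP in the gas phase. The free energy of activation is the free-energy difference between the transition state and the starting molecules, the quantity that enters the rate of a reaction. Its first value is a barrier of 34.6 kcal/mol above the separated molecules, in free energy (harmonic, 1 atm) at ωB97M-V/def2-TZVP//B3LYP-D3(BJ)/def2-SVP in the gas phase. The low-mode treatment yields a barrier of 33.8 kcal/mol above the separated molecules, in free energy (low modes after Grimme, 1 atm) at ωB97M-V/def2-TZVP//B3LYP-D3(BJ)/def2-SVP in the gas phase. Changing the standard state alone yields a barrier of 32.7 kcal/mol above the separated molecules, in free energy (harmonic, 1 M) at ωB97M-V/def2-TZVP//B3LYP-D3(BJ)/def2-SVP in the gas phase. Changing both yields a barrier of 31.9 kcal/mol above the separated molecules, in free energy (low modes after Grimme, 1 M) at ωB97M-V/def2-TZVP//B3LYP-D3(BJ)/def2-SVP in the gas phase.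

Where does the count begin? The two partners also form a complex, and that minimum offers a second zero. This zero gives a barrier of 20.2 kcal/mol above the complex of the two partners, in electronic energy at ωB97M-V/def2-TZVP//B3LYP-D3(BJ)/def2-SVP in the gas phase. The free energy on this zero stands at a barrier of 23.7 kcal/mol above the complex of the two partners, in free energy (low modes after Grimme, 1 atm) at ωB97M-V/def2-TZVP//B3LYP-D3(BJ)/def2-SVP in the gas phase.

Where does the step lead? The step ends with a reaction energy that comes to -40.8 kcal/mol between the separate, relaxed molecules of the two sides, in electronic energy at ωB97M-V/def2-TZVP//B3LYP-D3(BJ)/def2-SVP in the gas phase. The blind forecast of -36.0 kcal/mol for the reaction energy in electronic energy between the separate, relaxed molecules of the two sides at ωB97M-V/def2-TZVP//B3LYP-D3(BJ)/def2-SVP in the gas phase was 4.8 kcal/mol too high. The path has a reaction energy that comes to -37.1 kcal/mol between the minima at the two ends of the path, in electronic energy at ωB97M-V/def2-TZVP//B3LYP-D3(BJ)/def2-SVP in the gas phase. The geometry calculation gives a reaction energy that comes to -29.3 kcal/mol between the minima at the two ends of the path, in electronic energy at B3LYP-D3(BJ)/def2-SVP in the gas phase.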